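`c12n(ccn1)-c1c[c:9]c(OC[CH:6]=[CH2:1])nc1N(c1c-2cccn1)CC`

What happens at C9 in this molecule, and how high is the barrier?

Start with the drawing and the groups around the reacting atoms: `c12n(ccn1)-c1c[c:9]c(OC[CH:6]=[CH2:1])nc1N(c1c-2cccn1)CC>>c12n(-c3c(N(c4ncccc4-1)CC)nc1OC[CH:6][CH2:1][c:9]1c3)ccn2`. C9 is a ring carbon that carries no hydrogen and is drawn with an unpaired electron. One neighbour of C9 is a ring carbon with a hydrogen. The other neighbour is the ring carbon that bears the oxygen, and that carbon is also bonded to a ring nitrogen. From the oxygen runs a chain: a methylene group, then C6 with one hydrogen, then C1 with two hydrogens at the terminus, and C6 and C1 are joined by a double bond.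

Now compare the two sides. C1-C9 forms, and C1-C6 turns into a single bond. No bond breaks as drawn. In the product, C6 carries the unpaired electron. The drawing shows a six-membered ring closure by an aryl radical onto an allyl group.

How far apart are C1 and C9 at the transition state, and how long is C1-C6 there? The computation returns C1-C9 at 2.32 Å at the saddle point and C1-C6 measuring 1.35 Å in the transition state. The double bond as drawn has C1-C6 measuring 1.32 Å at the start of the path. The new ring has C1-C9 measuring 1.51 Å at the product end of the path and C1-C6 measuring 1.48 Å at the product end of the path.

What about the energies? For these, gas-phase electronic energy is meant, counted from the path's first minimum. The geometries and energies rest on the neural network potential OrbMol v2. How high is the step? It has a barrier that comes to 5.7 kcal/mol. And where does it finish? The calculation puts it at a -39.3 kcal/mol reaction energy between the two end minima. The path was traced from a single initial conformer. The potential stands in for ωB97M-V with def2-TZVPD.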